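`C[C:8](C)=[C:7](O)[C:5](=[O:6])[NH2:2]`

Two methyl groups sit on C8, and C8 is joined by a double bond to C7. C7 carries a hydroxyl group and is bonded to C5, the carbon of a primary amide, which bears the carbonyl oxygen O6 and the amino nitrogen N2. The reaction is drawn as `C[C:8](C)=[C:7](O)[C:5](=[O:6])[NH2:2]>>C[C:8](C)([C:7](O)=[C:5]=[O:6])[NH2:2]`. What is called its class here: steps of two public data sets, computed anew, whose bonds form, break and change in order between the same elements and in the same pattern as this one's. The reactant is a single neutral molecule, an enol whose hydroxyl-bearing carbon C7 stands directly beside the amide carbon C5, and the product is an isomer of it. The C5-N2 bond breaks, so the amide carbon parts with its nitrogen. The C8-N2 bond forms, so that same nitrogen becomes attached to the carbon that carries the two methyl groups. C7 lies between C5 and C8, so N2 passes from one end of this three-carbon unit to the other. The C7-C8 bond drops to a single bond, and the C7-C5 bond rises to a double bond. C5-O6 is drawn as a double bond on both sides of the arrow. The hydroxyl group on C7 and the two methyl groups on C8 take no part in the bond changes as drawn. The product `C[C:8](C)([NH2:2])[C:7](O)=[C:5]=[O:6]` is a ketene, with C5 doubly bonded to both C7 and O6, and with C8 now a saturated carbon bearing the amino group beside its two methyl groups. At the saddle point, four of the five labelled atoms form a ring, and C5-O6, a bond that changes only in its computed order, lies outside it. Gas phase, electronic energies, barriers from the minimum at the reactant end of the path; the geometries come from B3LYP-D3(BJ)/def2-SVP. -1.7 kcal/mol: by so much this step's barrier moves from M06-2X/def2-TZVP, 69.4 kcal/mol, to ωB97M-V/def2-TZVP, 67.7 kcal/mol. The 181 steps of its class computed alike show -1.5 kcal/mol in the median for that change, eight of ten between -2.2 kcal/mol and -0.9 kcal/mol: this step lies inside that span. A next step of this class computed alike: its barrier at M06-2X/def2-TZVP plus the class's median, give or take 0.7 kcal/mol, is what to expect at ωB97M-V/def2-TZVP: it held in eight of ten or more of these steps. This step's own sum, 67.9 kcal/mol, misses its barrier at ωB97M-V/def2-TZVP by 0.2 kcal/mol: within the allowance; taken as it is, the barrier at M06-2X/def2-TZVP misses that at ωB97M-V/def2-TZVP by 1.7 kcal/mol; this step is one of the 181 steps counted.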